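Let us start with what we can read off the board. In `Br[C:2]#[N+:9][O-:8]` a bromine sits on C2, and C2 is joined to N9, which carries O8 at the other end of the chain. In `CO/[CH:5]=[CH:4]/[N+](=O)[O-]` a nitro group sits on C4, a methoxy group sits on C5, and these two carbons share the double bond.

We can join these two molecules in two ways. On the nitro-bearing carbon at carbon path, C2-C4 and O8-C5 are the new bonds: `Br[C:2]#[N+:9][O-:8].CO/[CH:5]=[CH:4]/[N+](=O)[O-]>>CO[C@@H:5]1[O:8][N:9]=[C:2](Br)[C@H:4]1[N+](=O)[O-]`. On the nitro-bearing carbon at oxygen path, C2-C5 and O8-C4 are the new bonds: `Br[C:2]#[N+:9][O-:8].CO/[CH:5]=[CH:4]/[N+](=O)[O-]>>CO[C@H:5]1[C:2](Br)=[N:9][O:8][C@@H:4]1[N+](=O)[O-]`. The same five atoms close a ring in each case, C2-N9 drops from a triple to a double bond, and C4-C5 drops to a single bond. What differs is the partner of each alkene carbon: the methoxy-bearing carbon ends up bonded to O8 on the first path and to C2 on the second.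

What would we expect from the structures alone? The forecaster reasoned that C2 would be the electrophilic end of the chain and O8 the nucleophilic end. It reasoned that the methoxy group and the nitro group would polarise the double bond the same way. C4 should then be the nucleophilic alkene carbon and C5 the electrophilic one. The forecaster expected that C4 would pair with C2 and C5 with O8 in a matched arrangement. The other path would pair like with like at both new bonds. The forecaster expected that the nitro-bearing carbon at carbon path would have the lower barrier and guessed a figure for the gap.

Energies enter here, with one convention: the level is ωB97M-V/def2-TZVP//B3LYP-D3(BJ)/def2-SVP in the gas phase and the energies are given in electronic energy, unless something else is named; a barrier is counted from the separated molecules. On the order of the two barriers, the blind forecast that the nitro-bearing carbon at carbon path would have the lower barrier holds: the barrier in electronic energy above the separated molecules at ωB97M-V/def2-TZVP//B3LYP-D3(BJ)/def2-SVP in the gas phase on the nitro-bearing carbon at carbon path, 9.6 kcal/mol, is lower than that on the nitro-bearing carbon at oxygen path, 15.1 kcal/mol. The size of the gap is the second matter. The blind forecast of 3.5 kcal/mol for the gap by which the nitro-bearing carbon at carbon path would lie below the other, both barriers taken in electronic energy above the separated molecules at ωB97M-V/def2-TZVP//B3LYP-D3(BJ)/def2-SVP in the gas phase, came out 2.0 kcal/mol too small, which counts as a hit.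

Now we go to the saddle points. In each one the reacting atoms form a ring of five atoms. The optimised structure on the nitro-bearing carbon at carbon path has lengths of 2.24 Å for C2-C4 and 2.37 Å for O8-C5 at the transition state of the nitro-bearing carbon at carbon path. Its rival on the nitro-bearing carbon at oxygen path shows lengths of 2.10 Å for C2-C5 and 2.29 Å for O8-C4 at the transition state of the nitro-bearing carbon at oxygen path. One word on terms before we go on: the charges are IAO charges and the bond orders are of Wiberg's kind, in the IAO basis, at B3LYP-D3(BJ)/def2-SVP. As to where each saddle point stands on the way from the reactants to the product, the transition state is early in both paths.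

Past the saddle points lie the two rings, `CO[C@@H]1ON=C(Br)[C@H]1[N+](=O)[O-]` and `CO[C@H]1C(Br)=NO[C@@H]1[N+](=O)[O-]`. For these products, the reaction energy in electronic energy between the separate, relaxed molecules of the two sides at ωB97M-V/def2-TZVP//B3LYP-D3(BJ)/def2-SVP in the gas phase on the nitro-bearing carbon at carbon path, -53.7 kcal/mol, is lower than that on the nitro-bearing carbon at oxygen path, -48.7 kcal/mol.

Let us set the two paths side by side. In the calculation, the barrier in electronic energy above the separated molecules at ωB97M-V/def2-TZVP//B3LYP-D3(BJ)/def2-SVP in the gas phase of the nitro-bearing carbon at carbon path lies 5.5 kcal/mol below that of the nitro-bearing carbon at oxygen path. On that count, the nitro-bearing carbon at carbon path is favoured over the nitro-bearing carbon at oxygen path, of the paths computed. A second comparison of the barriers comes from the method of the geometries: the barrier in electronic energy above the separated molecules at B3LYP-D3(BJ)/def2-SVP in the gas phase on the nitro-bearing carbon at oxygen path, 10.1 kcal/mol, is higher than that on the nitro-bearing carbon at carbon path, 4.8 kcal/mol.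

We turn to the charges at the two saddle points, one atom at a time. We begin at the carbon end of the chain: the charge on C2 at the transition state of the nitro-bearing carbon at oxygen path, -0.11 e, and that at the transition state of the nitro-bearing carbon at carbon path, -0.11 e, are about the same. At the oxygen end, the charge on O8 at the transition state of the nitro-bearing carbon at oxygen path, -0.27 e, is more positive than that at the transition state of the nitro-bearing carbon at carbon path, -0.34 e.

And the charge on O8 at the transition state: does it go along with the barrier?

In this pair the lower barrier in electronic energy above the separated molecules at ωB97M-V/def2-TZVP//B3LYP-D3(BJ)/def2-SVP in the gas phase goes with the more negative charge on O8 at the transition state.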